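`C[C@@H]1[N:6](C=O)[CH2:9]1`

Start with the ring of atoms in which the bonds change: at the saddle point of this step N6, C9 and H9 form a ring of three atoms, and you find all three in the reaction as drawn, `C[C@@H]1[N:6](C=O)[CH2:9]1>>C[C@@H]1[NH+:6](C=O)[CH-:9]1`. This step is classed by the bonds that change in it: a hydrogen-nitrogen bond forms and a carbon-hydrogen bond breaks; the other members are steps that start from one molecule, taken from two public data sets and computed anew, that share this pattern. The class takes in which changing bonds share an atom and leaves out all else in a structure; in size the members go up to 9 non-hydrogen atoms. What is the reactant? It is a saturated three-membered ring of one nitrogen and two carbons, neutral as drawn. The nitrogen, N6, stands in that ring and carries a formyl group outside it, so it has three bonds to carbon and none to hydrogen. One ring carbon carries a methyl group and one hydrogen. The other ring carbon, C9, is a methylene: it bears two hydrogens, and H9 is one of them. Which bonds change? You can read two off the drawing: C9-H9 breaks and N6-H9 forms. Both share H9, the one atom that changes its partner. What is new in the product? N6 now bears the former H9 beside its three carbons and has a formal positive charge, while C9 bears a single hydrogen and has a formal negative charge. N6 and C9 are bonded to each other, so the two charges stand on neighbouring atoms. Both barriers count from the minimum at the reactant end of the path, at B3LYP-D3(BJ)/def2-SVP in the gas phase, with geometries and harmonic frequencies of that level; in this class one molecule passes through the saddle point. No vibration is ever at rest; what all of them keep at absolute zero is the zero-point energy, and its change enters the barrier. -3.6 kcal/mol: that is the correction of this step, whose barrier is 71.0 kcal/mol in electronic energy and 67.4 kcal/mol with zero-point energy. In the 197 steps counted for this class the median correction is -3.7 kcal/mol, four in five from -4.3 kcal/mol to -3.2 kcal/mol; this step's correction lies inside that range. With only the electronic barrier of a further step in hand: take off 3.7 kcal/mol, keep 0.6 kcal/mol as margin; at least four of five counted steps lay inside. The rule's answer for this step is 67.3 kcal/mol, the calculated barrier 67.4 kcal/mol; they part by 0.1 kcal/mol: inside the margin.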